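All the forecaster could see were the drawn structures, the bonds that change, the level and the medium; no number from the calculation reached it. The reaction on the page is `Clc1ccccc1[N:2]=[N+:8]=[N-:6].C[C:4]#[C:3]C(F)F>>C[c:4]1[n:6][n:8][n:2](-c2ccccc2Cl)[c:3]1C(F)F`. As drawn, from left to right, this step is a 1,3-dipolar cycloaddition of an azide to an alkyne. Partner A is `[N-:6]=[N+:8]=[N:2]c1ccccc1Cl`, which bears N2, N6 and N8, and partner B is `C[C:4]#[C:3]C(F)F`, which bears C3 and C4.

The chain of three nitrogens runs N2, N8, N6, with N2 on the ring and N6 at the free end. Chlorine stands ortho to the azide on that ring. The alkyne is a chain of four carbons, with the methyl group on C4 and the difluoromethyl group on C3. N2-C3 and N6-C4 are the two new bonds. The product is a five-membered ring of three nitrogens and two carbons. The aryl ring on N2 and the difluoromethyl group on C3 land on neighbouring ring atoms, and the methyl group on C4 lands next to N6.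

From these structures one would expect the internal alkyne to push the barrier upward. The methyl group should give the azide no help, and the forecaster reasoned that the difluoromethyl group would help a little by lowering the empty orbital of the alkyne. The forecaster judged that the ortho-chlorophenyl ring would help a little too. The forecaster concluded that the internal alkyne would weigh heaviest in the barrier. Both forming bonds should still be long at the transition state. The forecaster mistook N6 for the more nucleophilic end, which in an azide is the substituted nitrogen, and reasoned that N6 would carry less load than N2. N6-C4 should therefore be the shorter of the two. The forecaster thought that the aryl ring and the difluoromethyl group would hold N2-C3 further out. The forecaster pictured a central transition state, neither early nor late, with the partners moderately distorted.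

Now the saddle point itself, starting at the free end of the azide. The optimised structure has an N6-C4 distance of 2.11 Å at the transition state. The forecast of 2.15 Å for N6-C4 proved 0.04 Å too long, which counts as a hit. On the aryl side, the calculation has an N2-C3 distance of 2.20 Å. The forecast of 2.30 Å for N2-C3 proved 0.10 Å too long, which counts as a hit. For scale, the finished ring carries an N6-C4 distance of 1.37 Å at the product end of the path and an N2-C3 distance of 1.37 Å.

Next comes the energy, the question anyone planning this reaction asks. Energies are given in electronic energy at ωB97M-V/def2-TZVP//B3LYP-D3(BJ)/def2-SVP in the gas phase and a barrier is counted from the complex of the two partners, unless something else is named. The step as a whole comes with a reaction energy of -67.6 kcal/mol in electronic energy between the minima at the two ends of the path at ωB97M-V/def2-TZVP//B3LYP-D3(BJ)/def2-SVP in the gas phase. On the geometries optimised at B3LYP-D3(BJ)/def2-SVP, the saddle point's and those of the minima on both sides, the barrier in electronic energy above the complex of the two partners in the gas phase comes to 18.3 kcal/mol at B3LYP-D3(BJ)/def2-SVP, 22.5 kcal/mol at M06-2X/6-311+G(d,p), 21.2 kcal/mol at M06-2X/6-31G(d), 22.5 kcal/mol at ωB97X-D/6-311+G(d,p) and 22.0 kcal/mol at ωB97M-V/def2-TZVP. The blind forecast of 27.0 kcal/mol for the barrier in electronic energy above the complex of the two partners at ωB97M-V/def2-TZVP//B3LYP-D3(BJ)/def2-SVP in the gas phase proved 5.0 kcal/mol too high.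

Which orbitals face each other across the gap between the two molecules? Partner A offers the HOMO of partner A at -6.4 eV at B3LYP-D3(BJ)/def2-SVP and the LUMO of partner A at -1.3 eV at B3LYP-D3(BJ)/def2-SVP. Partner B offers the HOMO of partner B at -7.8 eV at B3LYP-D3(BJ)/def2-SVP and the LUMO of partner B at 0.2 eV at B3LYP-D3(BJ)/def2-SVP. The gap from the HOMO of partner A to the LUMO of partner B at B3LYP-D3(BJ)/def2-SVP, 6.7 eV, and the gap from the HOMO of partner B to the LUMO of partner A at B3LYP-D3(BJ)/def2-SVP, 6.6 eV, are about the same.

Then the electrons on the reacting atoms. By bond order is meant the Wiberg bond order in the IAO basis, by charge the IAO charge, at B3LYP-D3(BJ)/def2-SVP. The aryl end of the azide shows -0.26 e on N2 at the reactant end of the path and -0.18 e on N2 at the transition state. Its free end shows -0.16 e on N6 at the reactant end of the path and -0.15 e on N6 at the transition state. On the alkyne, the calculation has -0.11 e on C3 at the reactant end of the path and -0.08 e on C3 at the transition state. The other alkyne carbon has 0.01 e on C4 at the reactant end of the path and 0.01 e on C4 at the transition state. Between the two molecules, the count comes to a net charge of -0.02 e on partner A at the transition state and a net charge of 0.02 e on partner B at the transition state.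

What remains is the look of the saddle point. The new bonds stand at N6-C4 with a bond order of 0.32 at the transition state and N2-C3 with a bond order of 0.26. Inside the two molecules, the same structure has N8-N6 with a bond order of 2.11 and C3-C4 with a bond order of 2.44. How far have the new bonds come? N6-C4 stands at 24% of its change in bond order, and N2-C3 stands at 21% of its change in bond order. The two forming bonds have made 23% of their change in bond order on average, and the structure has a synchronicity of 0.93 at the transition state. N6-C4 and N2-C3 are about equally far along at the transition state. The path runs in one stage. The blind forecast that the transition state would be central does not hold: this is an early transition state.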